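Which bonds have to be made and broken, and between which labelled atoms, in the step `O=c1o[cH:4][c:6](C(F)(F)F)[cH:5][cH:2]1.FC(F)[C:1]#[CH:8]>>O=C1O[C@H:4]2[C:6](C(F)(F)F)=[CH:5][C@@H:2]1[C:1](C(F)F)=[CH:8]2`? As drawn, from left to right, this step is a Diels-Alder reaction of a 2-pyrone with an alkyne.

Two bonds have to be made, C2-C1 and C4-C8, and none has to be broken outright. All the other changes are changes of bond order.

The pyrone is a six-membered ring of five carbons and one oxygen. Its ring oxygen stands between the carbonyl carbon and C4, and the ring then runs through C4, C6, C5 and C2 back to the carbonyl carbon. Written with alternating bonds, it has C6-C4 and C2-C5 as double bonds and C5-C6 as a single bond, so these four carbons make up the diene, with C2 and C4 as its ends. C4 bears a hydrogen and the ring oxygen, C2 a hydrogen and the carbonyl carbon, C5 a hydrogen, and C6 the trifluoromethyl group. The alkyne is terminal: C8 bears a hydrogen and C1 the difluoromethyl group.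

C2-C1 forms at the diene end beside the carbonyl carbon, and C4-C8 forms at the end beside the ring oxygen. C6-C4 drops to a single bond, C2-C5 drops to a single bond, C5-C6 rises to a double bond, and C1-C8 drops from a triple to a double bond.

The product holds a new six-membered carbon ring through C2, C5, C6, C4, C8 and C1, and the carbonyl carbon and ring oxygen now bridge C2 and C4.

The geometries come from B3LYP-D3(BJ)/def2-SVP; the barriers, electronic energies in the gas phase, count from the separated molecules. This step's barrier reads 20.9 kcal/mol at M06-2X/def2-TZVP and 20.5 kcal/mol at ωB97M-V/def2-TZVP, a move by -0.4 kcal/mol. Among the 163 steps of its class computed alike the median move is -0.5 kcal/mol; between -1.0 kcal/mol and -0.1 kcal/mol lie eight of ten: this step lies inside that span. A small median move, -0.5 kcal/mol: what counts on a next step of this class computed alike is the allowance, 0.5 kcal/mol around the barrier at M06-2X/def2-TZVP with the median added: it held in eight of ten or more of these steps. For this step the sum is 20.4 kcal/mol and the barrier at ωB97M-V/def2-TZVP 20.5 kcal/mol: 0.1 kcal/mol apart, within the allowance; with nothing added the two barriers lie 0.4 kcal/mol apart; this step is one of the 163 steps counted.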